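`[CH2:6]=[CH:1][CH:3]=[CH2:4].O=C1C=CC(=O)[CH:2]=[C:9]1F`

Student: When somebody quotes the barrier of this cycloaddition, which number is meant?

Tutor: Begin with the ring of six reacting atoms at the exo saddle point: C6, C1, C3 and C4 of the diene `[CH2:6]=[CH:1][CH:3]=[CH2:4]`, and C2 and C9 of the fluorinated quinone `O=C1C=CC(=O)[CH:2]=[C:9]1F`. C9 carries the fluorine. C6-C9 forms and C4-C2 forms. C1-C3 rises to a double bond, while C6-C1, C3-C4 and C9-C2 each drop to a single bond. The product is `O=C1C=CC(=O)[C@@H:2]2[CH2:4][CH:3]=[CH:1][CH2:6][C@:9]12F`. This is one saddle point, and yet two questions stay open for its height. Which kind of energy is quoted? From which starting point is the climb counted?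

A convention comes before any value: what follows is electronic energy at ωB97M-V/def2-TZVP on geometries from B3LYP-D3(BJ)/def2-SVP in the gas phase wherever nothing else is named, with each barrier counted from the separated molecules. In that convention the calculation gives a barrier of 17.4 kcal/mol in electronic energy above the separated molecules at ωB97M-V/def2-TZVP//B3LYP-D3(BJ)/def2-SVP in the gas phase.

Now go through the kinds of energy in turn. As for the vibrational ground level, going from electronic energy to electronic energy with zero-point energy at B3LYP-D3(BJ)/def2-SVP in the gas phase raises the barrier, counted from the separated molecules, by 1.7 kcal/mol. For the thermal part, going from electronic energy to enthalpy at B3LYP-D3(BJ)/def2-SVP in the gas phase moves the barrier, counted from the separated molecules, by 0.8 kcal/mol, which counts as about the same. Then comes the free energy: going from electronic energy to free energy (harmonic, 1 atm) at B3LYP-D3(BJ)/def2-SVP in the gas phase raises the barrier, counted from the separated molecules, by 14.6 kcal/mol. At the level of the convention this kind of energy appears as a barrier of 32.0 kcal/mol in free energy (harmonic, 1 atm) above the separated molecules at ωB97M-V/def2-TZVP//B3LYP-D3(BJ)/def2-SVP in the gas phase.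

Soft vibrations get a treatment of their own. After Grimme, the entropy of each vibration lies between that of a harmonic oscillator and that of a free rotor, moving toward the rotor as the vibration gets softer, while zero-point energy and enthalpy stay harmonic. With it the computed value is a barrier of 32.3 kcal/mol in free energy (low modes after Grimme, 1 atm) above the separated molecules at ωB97M-V/def2-TZVP//B3LYP-D3(BJ)/def2-SVP in the gas phase. Changing the standard state as well leaves a barrier of 30.4 kcal/mol in free energy (low modes after Grimme, 1 M) above the separated molecules at ωB97M-V/def2-TZVP//B3LYP-D3(BJ)/def2-SVP in the gas phase.

What about the starting point? The two partners form a complex on their way to the saddle point, and the count can begin there. The same saddle point then stands at a barrier of 20.0 kcal/mol in electronic energy above the complex of the two partners at ωB97M-V/def2-TZVP//B3LYP-D3(BJ)/def2-SVP in the gas phase. How far apart are the two zeros at the level of the geometries? There, counted from the complex of the two partners the barrier in electronic energy at B3LYP-D3(BJ)/def2-SVP in the gas phase is 5.1 kcal/mol higher than counted from the separated molecules. The depth of the complex is no sharp number here: in a double-zeta basis close partners borrow each other's basis functions, and that lowers both the complex and the transition state by a few kcal/mol against the separated molecules.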